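Bonds to make and break, reading `N#Cc1cccc(/[CH:8]=[CH:2]/[CH:6]=[CH:4]\[CH:7]=[CH2:3])c1>>N#Cc1cccc([C@H:8]2[CH2:3][CH:7]=[CH:4][CH:6]=[CH:2]2)c1`: C3-C8 is the one new bond, and five further bonds change order in the same step. As drawn, from left to right, this step is a 6 pi electrocyclic ring closure.

Note to self, walk the chain carbon by carbon. The reactant is an open-chain hexatriene with an aryl group on one end, and its six chain carbons run C8, C2, C6, C4, C7, C3. As drawn, C2-C8 is double, C6-C2 single, C4-C6 double, C7-C4 single and C3-C7 double. Geometry as drawn: the double bond C2-C8 is trans, with the aryl group and C6 on opposite sides, and the double bond C4-C6 is cis, with C2 and C7 on the same side.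

Now the changes. C3-C8 forms and joins the two chain ends, so a six-membered ring closes, running C8, C3, C7, C4, C6, C2 and back to C8. C2-C8, C4-C6 and C3-C7 each drop to a single bond. C6-C2 and C7-C4 each rise to a double bond. Nothing breaks outright: every pair of atoms bonded in the reactant stays bonded in the product. The three double bonds of the chain become two in the ring. The product is a cyclohexadiene whose double bonds, C7-C4 and C6-C2, are linked through C4-C6, and C3 and C8 are its two saturated ring carbons.

What sits on the reacting atoms? C8 carries the aryl group and one hydrogen, and it keeps both. In the product its other neighbours are C3 and C2, so C8 is a stereocentre there, drawn as one configuration. The aryl group is a phenyl ring with a cyano group meta to the ring carbon attached to C8. C2, C6, C4 and C7 each carry one hydrogen and nothing else. C3 is a methylene end with two hydrogens, and it stays a methylene in the ring. The new bond C3-C8 therefore joins the aryl-bearing carbon to a carbon with hydrogens alone.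

A bond's progress is the share made of its change in Wiberg bond order from end to end of the path; the energies, electronic, in the gas phase, at B3LYP-D3(BJ)/def2-SVP, count from the minimum at the reactant end of the path. The step has a barrier of 18.7 kcal/mol and a reaction energy of -19.6 kcal/mol. At the saddle point C3-C8 measures 2.28 Å (bond order 0.40). The forming bond has come 39% of its way at the saddle point; the 174 steps of its class computed alike show a median of 40%, eight of ten between 37% and 41%: this step lies inside that span. Halved at the median of their reaction energies, -22.7 kcal/mol, these steps show a median of 41% at the saddle points of the more downhill half and of 39% in the other half: in this class the two halves do not part clearly; this step is of the less downhill half. Three classes, computed alike and ordered by their median reaction energies, each with that median and, behind it, the median of how far the bonds have come at its saddle points: 120 steps of the kind a 1,3-dipolar cycloaddition of an azomethine imine to an alkene: -37.5 kcal/mol, 31%; this step's own class, 174 steps: -22.7 kcal/mol, 40%; 34 steps of the kind a Nazarov cyclisation: -2.8 kcal/mol, 45%.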